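Notes on the groups at the reacting atoms in `CC(=O)[N-:5]/[N+:1](C)=[N:7]/C.c1coc([C:9]#[CH:8])c1>>CC(=O)[N:5]1[N:1](C)[N:7](C)[C:9](c2ccco2)=[CH:8]1`.

The step drawn here, read from left to right, is a 1,3-dipolar cycloaddition of an azimine to an alkyne.

The azimine `CC(=O)[N-:5]/[N+:1](C)=[N:7]/C` is a chain of three nitrogens, each with one substituent. N5, at one end, carries an acetyl group, with the carbonyl carbon bonded directly to it, and has the formal negative charge. N1, in the middle, carries a methyl group and has the formal positive charge. N7, at the other end, carries a methyl group and is drawn with a double bond to N1. The alkyne `c1coc([C:9]#[CH:8])c1` is a furan with an ethynyl group on the ring carbon next to oxygen. C9 is the alkyne carbon attached to that furan carbon, and C8 is the terminal carbon, with one hydrogen.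

Two bonds form. N7-C9 joins the methyl-bearing end of the azimine to the furan-bearing alkyne carbon. N5-C8 joins the acetyl-bearing end to the terminal carbon. N7-N1 drops to a single bond. C9-C8 is triple in the alkyne and double in the product.

The product is `CC(=O)[N:5]1[N:1](C)[N:7](C)[C:9](c2ccco2)=[CH:8]1`. Its new ring has five members, three nitrogens and two carbons. N5, N1 and N7 are each drawn there with three single bonds and no formal charge.

As its zero a barrier has the separated molecules; barriers are told in electronic energy, at B3LYP-D3(BJ)/def2-SVP; no structure was relaxed in a solvent model: each such model acts on the gas-phase geometries as they are.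

This step's barrier is 10.1 kcal/mol in a conductor-like polarizable continuum model of acetonitrile and 9.2 kcal/mol in the SMD (solvation model based on density) continuum model of acetonitrile: the change of model shifts the barrier by -0.9 kcal/mol.

In the class as counted, 418 steps, a median shift of -1.0 kcal/mol is found, and a span of -1.5 kcal/mol to -0.5 kcal/mol for eight of ten; this step, itself counted, lies within that span.

For a further step that belongs to this class, take 1.0 kcal/mol off the value in the conductor-like model of acetonitrile, and the result estimates that step's barrier in the SMD model of acetonitrile, plus or minus 0.5 kcal/mol, the farthest that the span runs from its median; the margin speaks of the shift alone and leaves open whether either model is right.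

Taking this step as the case, 10.1 kcal/mol less 1.0 kcal/mol is 9.1 kcal/mol; in the SMD model of acetonitrile the calculation finds 9.2 kcal/mol; the two lie 0.1 kcal/mol apart, inside the margin; with nothing taken off the gap would be 0.9 kcal/mol. On the same geometries the more reliable ωB97M-V/def2-TZVP puts this step's gas-phase barrier 7.0 kcal/mol higher than B3LYP-D3(BJ)/def2-SVP does.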